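Methyl groups beside the bond between two rings are what I look at first in these notes, and the opening example is `C[c:8]1[c:1](-[n:7]2[n:5]cc(C(Nc3ccc4ccccc4n3)=O)[c:6]2[CH3:3])[c:2]([CH3:4])ccc1`, case A. Of the four atoms beside the axis of case A, C8 bears a methyl group, C2 bears a methyl group, C6 bears a methyl group and N5 is bare. Here N7-C1 joins a benzene ring to a five-membered ring in which N5 and N7 are bonded to each other, and that five-membered ring also carries an amide leading out to a quinoline.

Next on the page is `[CH3:14][c:12]1[c:10]([c:11](no1)C)-[c:16]1[cH:13]c(Oc2ccc(cc2-c2n3cncc3c(=O)n(C)c2)S(=O)(CC)=O)cc[c:15]1[CH3:9]`, case B. Around C16-C10 of case B, C13 bears a hydrogen, C15 bears a methyl group, C12 bears a methyl group and C11 bears a methyl group. The bond C16-C10 links a benzene ring to a five-membered ring holding an oxygen and a nitrogen side by side. Further out, an ether oxygen leads to a second benzene ring, which bears an ethylsulfonyl group and a fused pair of rings.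

Last comes `c1ccc(c(c1)Nc1s[c:17](C)[c:19](-[c:20]2[s:22]c(n[c:23]2[CH3:21])C)[n:18]1)CC`, case C. Of the four atoms beside the axis of case C, C17 bears a methyl group, N18 is bare, C23 bears a methyl group and S22 is bare. Here C20-C19 joins two five-membered rings, each holding a sulfur and a nitrogen. The ring with C19 also reaches, through an amino link, to a benzene ring bearing an ethyl group.

The step, each time, is the passage of two joined aromatic rings through a common plane. Start and end are drawn alike in all three, with every bond staying in place along the way. Behind both geometries and energies stands the neural network potential OrbMol v2. I read each path through its three points: the start, the saddle point and the end. How do the barriers rank across the three?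

Barriers start from the first minimum, in gas-phase electronic energy. The first path crosses a saddle point 32.4 kcal/mol above the start for case A. Each barrier comes from one starting conformer only. Going through the plane brings C6 of case A past C2 and N5 past C8. Where C6 of case A passes C2, the nearest approach is H3···H4 at 1.94 Å. The angle between the two ring planes of case A is about 80° at the start, 8° at the transition state and about 85° at the end. The end minus the start of case A comes to 0.0 kcal/mol, and the two count as level.

The second path gives a 12.6 kcal/mol barrier for case B. In the flat form of case B C15 lines up with C12, and C13 with C11. Where C15 of case B passes C12, H9···H14 closes to 2.02 Å at the transition state. At the transition state the angle between the two ring planes of case B comes to 3°; it is about 50° at the start and about 60° at the end. End minus start of case B comes to 0.7 kcal/mol, and the two count as level.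

The third path gives a 1.3 kcal/mol barrier for case C. At the transition state C23 of case C faces N18 and S22 faces C17. Where C23 of case C passes N18, H21···N18 closes to 2.69 Å in the transition structure. The angle between the two ring planes of case C reads 0° at the transition state, against about 55° at the start and about 50° at the end. End minus start of case C comes to 0.0 kcal/mol, and the two count as level.

Now for the notes in the margin. The potential was trained to match ωB97M-V/def2-TZVPD. That line stays pencilled beside every number on this page. Each molecule has a single computed transition state here, and more may exist. Each figure here belongs to its own path through its own plane. These molecules differ in more than the groups next to the axis. With those caveats written down, the ranking goes into my notes as follows. From the lowest barrier to the highest the order is case C, case B, case A.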